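I start with the drawing: `[CH:3]#[CH:5].COC(=O)C[S:9][OH:8]>>COC(=O)C[S@:9]([CH:5]=[CH2:3])=[O:8]`. On the left, S9 carries O8, and O8 carries H8. On its other side S9 holds a methylene group, and that methylene group stands next to the methyl ester group. The other partner, `[CH:3]#[CH:5]`, is the bare alkyne: C3 and C5 each carry one hydrogen and nothing else. Now I compare the two sides. C3-H8 forms. C5-S9 forms. O8-H8 breaks. C3-C5 is drawn triple on the left and double on the right. O8 stays on S9 throughout, and O8-S9 is drawn single on the left and double on the right.

As drawn, from left to right, this step is a syn addition of a sulfenic acid to an alkyne over five centres, giving the vinyl sulfoxide.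

I write down what is open. How high is the barrier? From which starting point do I count it? What does another level of theory do to it? What does a surrounding medium do to it? I need an energy now. What follows is electronic energy at ωB97M-V/def2-TZVP on geometries from B3LYP-D3(BJ)/def2-SVP in the gas phase, with each barrier counted from the separated molecules, wherever nothing else is named. For this step, the calculation gives a 16.0 kcal/mol barrier in electronic energy above the separated molecules at ωB97M-V/def2-TZVP//B3LYP-D3(BJ)/def2-SVP in the gas phase.

That count starts from two molecules apart. The two partners also form a complex, and that minimum is a second starting point. The same saddle point has a 20.6 kcal/mol barrier in electronic energy above the complex of the two partners at ωB97M-V/def2-TZVP//B3LYP-D3(BJ)/def2-SVP in the gas phase. How far apart do the two zeros lie on the level that made the geometries? Counted from the complex of the two partners the barrier in electronic energy at B3LYP-D3(BJ)/def2-SVP in the gas phase is 6.7 kcal/mol higher than counted from the separated molecules. One caution: in a basis of this size each partner borrows the other's basis functions once the two are close, which lowers the complex and the transition state by a few kcal/mol against the separated molecules (basis-set superposition).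

Now the level. I keep the structures and swap the method: one set of structures, the saddle point and the minima on both sides as optimised at B3LYP-D3(BJ)/def2-SVP, gives a barrier in electronic energy above the separated molecules in the gas phase of 10.2 kcal/mol at B3LYP-D3(BJ)/def2-SVP, 15.7 kcal/mol at B3LYP/6-31G(d), 10.8 kcal/mol at B3LYP-D3(BJ)/def2-TZVP, 8.1 kcal/mol at PBE0-D3(BJ)/def2-SVP and 16.0 kcal/mol at ωB97M-V/def2-TZVP. I take the shifts one at a time. With B3LYP-D3(BJ)/def2-SVP as the reference, B3LYP/6-31G(d)//B3LYP-D3(BJ)/def2-SVP gives a barrier, counted from the separated molecules, that is 5.5 kcal/mol higher, in electronic energy in the gas phase. And with the larger basis set? With B3LYP-D3(BJ)/def2-SVP as the reference, B3LYP-D3(BJ)/def2-TZVP//B3LYP-D3(BJ)/def2-SVP moves the barrier, counted from the separated molecules, by no more than 0.6 kcal/mol, in electronic energy in the gas phase: the two values count as about the same. And with the other functional? With B3LYP-D3(BJ)/def2-SVP as the reference, PBE0-D3(BJ)/def2-SVP//B3LYP-D3(BJ)/def2-SVP gives a barrier, counted from the separated molecules, that is 2.1 kcal/mol lower, in electronic energy in the gas phase.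

Last, I surround the molecules with a continuum. At B3LYP-D3(BJ)/def2-SVP, in electronic energy, a conductor-like polarizable continuum model of acetonitrile in place of the gas phase raises the barrier, counted from the separated molecules, by 1.9 kcal/mol. I stay with that solvent and swap the model. At B3LYP-D3(BJ)/def2-SVP, in electronic energy, the SMD (solvation model based on density) continuum model of acetonitrile in place of the gas phase raises the barrier, counted from the separated molecules, by 1.5 kcal/mol. Now I swap the solvent. At B3LYP-D3(BJ)/def2-SVP, in electronic energy, a conductor-like polarizable continuum model of toluene in place of the gas phase raises the barrier, counted from the separated molecules, by 1.1 kcal/mol. One model remains. At B3LYP-D3(BJ)/def2-SVP, in electronic energy, the SMD (solvation model based on density) continuum model of toluene in place of the gas phase moves the barrier, counted from the separated molecules, by 0.5 kcal/mol: the two values count as about the same.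

Where does the step lead? The step has a reaction energy that comes to -18.5 kcal/mol in electronic energy between the minima at the two ends of the path at B3LYP-D3(BJ)/def2-SVP in the gas phase. The path has a reaction energy that comes to -24.1 kcal/mol in electronic energy between the minima at the two ends of the path at ωB97M-V/def2-TZVP//B3LYP-D3(BJ)/def2-SVP in the gas phase.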